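When one four-membered ring opens to two geometrically different alkenes, how high is the barrier to each? The starting structure, `O=C1C=C(c2ccccc2F)[C@H]1Cl`, is a four-membered ring that holds a ketone carbonyl, one ring double bond, a fluorophenyl group and a chlorine. The labelled drawing `O=[C:6]1[CH:5]=[C:3](c2ccccc2F)[C@H:2]1Cl` fixes the names of the atoms. C6 is the carbonyl carbon, C5 carries one hydrogen, C3 carries the aryl group, and C2 carries the chlorine and one hydrogen. C2 is bonded to both C6 and C3, and it is the one stereocentre of the drawing.

Reading across the arrow, one bond breaks: C6-C2. The ring opens at that bond, and the chain that remains runs from the chlorine-bearing carbon through C3 and C5 to the carbonyl carbon. C3-C2 rises to a double bond. C6-C5 rises to a double bond, and C6 becomes the central carbon of a ketene unit. C5-C3 drops to a single bond. The aryl group stays on C3, the chlorine stays on C2, and the oxygen stays on C6.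

All of this is common to both paths, and the fork lies in the geometry about the new C3-C2 double bond. One path is the E-alkene path, `O=[C:6]1[CH:5]=[C:3](c2ccccc2F)[C@H:2]1Cl>>O=[C:6]=[CH:5]/[C:3](c1ccccc1F)=[CH:2]\Cl`, with the product `O=C=C/C(=C\Cl)c1ccccc1F`. The other is the Z-alkene path, `O=[C:6]1[CH:5]=[C:3](c2ccccc2F)[C@H:2]1Cl>>O=[C:6]=[CH:5]/[C:3](c1ccccc1F)=[CH:2]/Cl`, with the product `O=C=C/C(=C/Cl)c1ccccc1F`. The bonds that change carry the same labels on both, and the names of the alkenes tell the two paths apart.

The breaking bond needs a yardstick. Bond orders are Wiberg bond orders in the IAO basis, at B3LYP-D3(BJ)/def2-SVP. How far has C6-C2 come at each transition state, how high does each transition state stand above the shared reactant, and where does each product lie?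

Begin with the E-alkene path. C6-C2 has made 61% of its change in bond order at the E-alkene transition state. Now the Z-alkene path. C6-C2 has made 62% of its change in bond order at the Z-alkene transition state.

The next question is the height of each saddle point. The setting, unless another is named: electronic energy, ωB97M-V/def2-TZVP//B3LYP-D3(BJ)/def2-SVP, the gas phase, with a barrier measured from the reactant at its lowest located minimum. For the two transition states, going from the Z-alkene path to the E-alkene path raises the barrier in electronic energy above the reactant at its lowest located minimum at ωB97M-V/def2-TZVP//B3LYP-D3(BJ)/def2-SVP in the gas phase by 9.0 kcal/mol, from 28.1 kcal/mol to 37.1 kcal/mol. The Z-alkene path is favoured over the E-alkene path, of the paths computed.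

What sets the two transition states apart? The breaking bond offers one measure to set side by side. For this bond, the share of its change in bond order that C6-C2 has made at the Z-alkene transition state, 62%, and that at the E-alkene transition state, 61%, are about the same. Where along its path does each saddle point stand? The transition state is late in both paths.

The end points of the two paths remain. How do the two products compare, each measured against the reactant? The reaction energy in electronic energy between the reactant and the product, each at its lowest located minimum at ωB97M-V/def2-TZVP//B3LYP-D3(BJ)/def2-SVP in the gas phase on the E-alkene path, 1.8 kcal/mol, is lower than that on the Z-alkene path, 5.0 kcal/mol.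

A last reading of the two barriers comes from the level that supplied the geometries. The barrier in electronic energy above the reactant at its lowest located minimum at B3LYP-D3(BJ)/def2-SVP in the gas phase on the E-alkene path, 34.9 kcal/mol, is higher than that on the Z-alkene path, 25.0 kcal/mol.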